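Read as drawn, the reactant `C/[N:6]=[C:2](\c1ccco1)[O:3][c:4]1ccccc1` has a methyl group on N6, a furan ring on C2, and a phenyl ring whose carbon C4 is bonded to O3. The furan ring is joined to C2 through the ring carbon next to its oxygen. The phenyl ring carries no further group, neither at the two ring carbons next to C4 nor elsewhere. N6 is doubly bonded to C2, and C2 is singly bonded to O3, which makes the reactant an imidate. Its reacting atoms form a chain that runs from C4 through O3 and C2 to N6. The product `C[N:6]([C:2](c1ccco1)=[O:3])[c:4]1ccccc1` is an amide: N6 now carries the methyl group, the phenyl ring through C4, and the carbon C2, while C2 carries the furan ring and a doubly bonded O3.

The step drawn here, read from left to right, is a Chapman rearrangement.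

Between these two structures the phenyl ring changes its partner. The new bond C4-N6 forms, and C4-O3 breaks. O3-C2 rises to a double bond, and C2-N6 drops to a single bond. Of the four bonds that change, two belong to the phenyl carbon C4, and two lie within the unit of N6, C2 and O3. The atoms are the same on both sides, so the step is an isomerisation of one molecule: nothing enters and nothing leaves. The methyl group stays on N6 and the furan ring stays on C2, and neither group holds a bond that changes. The drawings settle the connectivity at the two ends of the step and carry no distance for any structure between those ends. Atom by atom, the change of neighbours can be read off directly. C4 remains in the phenyl ring, bound to its two ring neighbours, and exchanges O3 for N6 as its third neighbour. N6 goes from two neighbours to three, and O3 goes from two neighbours to one. C2 keeps its three neighbours, namely N6, O3 and the furan carbon, and its double bond moves from N6 to O3.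

How far a bond has come means the share that it has made of its change in Wiberg bond order between the path's two ends; energies are electronic, at B3LYP-D3(BJ)/def2-SVP, in the gas phase, counted from the minimum at the reactant end of the path. The step has a barrier of 40.2 kcal/mol and a reaction energy of -17.9 kcal/mol. The saddle point in numbers: C4-N6 1.84 Å (bond order 0.51) and C4-O3 1.71 Å (bond order 0.57). At the saddle point the two forming and breaking bonds have come 46% of their way on the mean; its class, 111 steps computed alike, has a median of 46%, with eight of ten from 45% to 47%: this step lies at that median. These steps split at their median reaction energy, -18.7 kcal/mol: the more downhill half has its saddle points at a median of 46%, the other half at 46%: within a point of each other: in this class the two halves do not part; this step is of the less downhill half. Three classes, computed alike and ordered by their median reaction energies, each with that median and, behind it, the median of how far the bonds have come at its saddle points: 68 steps of the kind a diimide reduction of an alkyne: -89.5 kcal/mol, 15%; this step's own class, 111 steps: -18.7 kcal/mol, 46%; 383 steps of the kind an azide-tetrazole ring closure: +0.9 kcal/mol, 36%. Eight of ten or more of the steps of this step's class keep within one point of its median; allow for as much on a next step of the class. At the more reliable ωB97M-V/def2-TZVP the median reaction energy for the azide-tetrazole ring closure would be about -5 kcal/mol in place of +0.9 kcal/mol, so over half of the steps counted for it are downhill, not uphill.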